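`CC[S:9]CC1CC1.C[C:8](=[O:5])[O:6][OH:2]`

Look at what sits around the atoms that will react. Sulfur S9 carries an ethyl group and a cyclopropylmethyl group. That second group ends in a three-membered ring of carbons. On the other molecule, C8 carries a methyl group and a carbonyl oxygen, O5. C8 also holds O6, and O6 is tied to O2, which bears the hydrogen H2.

Here is the step as drawn: `CC[S:9]CC1CC1.C[C:8](=[O:5])[O:6][OH:2]>>CC[S@@:9](CC1CC1)=[O:2].C[C:8]([OH:5])=[O:6]`.

The step drawn here, read from left to right, is an oxidation of a sulfide or thiophene at sulfur by a peracid. The barrier is computed for the neutral sulfide and the neutral peracid in the gas phase, so it gives no rate, and this step alone does not show how a sulfide compares with its sulfoxide.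

Which bonds must change? Compare the two sides and you can read it off. S9-O2 forms, and H2-O5 forms. O2-H2 breaks, and O2-O6 breaks. O6-C8 rises to a double bond, and C8-O5 drops to a single bond.

What would you expect from these structures alone? The forecaster pictured S9 attacking O2 along the weak peroxide bond while H2 passes to O5, with a single transition state carrying the whole change. The forecaster reasoned that both alkyl groups would make the sulfur lone pair a good nucleophile. It reasoned that neither partner would bring a group to sharpen or dull reactivity. The forecaster judged that the weak peroxide bond should ease the climb, and it judged that two bonds breaking as two form should still exact a price. As for the overall energy, the forecaster reasoned that a weak oxygen-oxygen bond would give way to a strong sulfur-oxygen bond, and it expected the exchange to run downhill.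

Now let us put numbers on it. From here on, unless the sentence names something else, read every energy as electronic energy at ωB97M-V/def2-TZVP on geometries from B3LYP-D3(BJ)/def2-SVP in the gas phase and every barrier as measured from the separated molecules.

How high is the saddle point? The calculation arrives at a barrier that comes to 14.4 kcal/mol above the separated molecules, in electronic energy at ωB97M-V/def2-TZVP//B3LYP-D3(BJ)/def2-SVP in the gas phase. The blind forecast of 13.0 kcal/mol for the barrier in electronic energy above the separated molecules at ωB97M-V/def2-TZVP//B3LYP-D3(BJ)/def2-SVP in the gas phase was 1.4 kcal/mol too low, which counts as a hit.

What happens as you move away from the bare electronic energy? With zero-point energy included, you have a barrier that comes to 14.2 kcal/mol above the separated molecules, in electronic energy with zero-point energy at ωB97M-V/def2-TZVP//B3LYP-D3(BJ)/def2-SVP in the gas phase. Enthalpy brings a barrier that comes to 14.3 kcal/mol above the separated molecules, in enthalpy at ωB97M-V/def2-TZVP//B3LYP-D3(BJ)/def2-SVP in the gas phase.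

The free energy of activation is the enthalpy of activation minus the temperature times the entropy of activation.

The harmonic treatment yields a barrier that comes to 24.9 kcal/mol above the separated molecules, in free energy (harmonic, 1 atm) at ωB97M-V/def2-TZVP//B3LYP-D3(BJ)/def2-SVP in the gas phase. With the low modes handled after Grimme, you get a barrier that comes to 26.5 kcal/mol above the separated molecules, in free energy (low modes after Grimme, 1 atm) at ωB97M-V/def2-TZVP//B3LYP-D3(BJ)/def2-SVP in the gas phase.

And the standard state? On the molar scale, the harmonic treatment shows a barrier that comes to 23.0 kcal/mol above the separated molecules, in free energy (harmonic, 1 M) at ωB97M-V/def2-TZVP//B3LYP-D3(BJ)/def2-SVP in the gas phase. The Grimme treatment on that scale shows a barrier that comes to 24.6 kcal/mol above the separated molecules, in free energy (low modes after Grimme, 1 M) at ωB97M-V/def2-TZVP//B3LYP-D3(BJ)/def2-SVP in the gas phase.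

Where does the step lead? The path closes with a reaction energy of -53.0 kcal/mol between the minima at the two ends of the path, in electronic energy at ωB97M-V/def2-TZVP//B3LYP-D3(BJ)/def2-SVP in the gas phase. The geometry method itself reports a reaction energy of -42.7 kcal/mol between the minima at the two ends of the path, in electronic energy at B3LYP-D3(BJ)/def2-SVP in the gas phase. The separated molecules show a reaction energy of -44.8 kcal/mol between the separate, relaxed molecules of the two sides, in electronic energy at ωB97M-V/def2-TZVP//B3LYP-D3(BJ)/def2-SVP in the gas phase. The blind forecast of -65.0 kcal/mol for the reaction energy in electronic energy between the separate, relaxed molecules of the two sides at ωB97M-V/def2-TZVP//B3LYP-D3(BJ)/def2-SVP in the gas phase was 20.2 kcal/mol too low.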